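`Fc1ccc([C:3]#[N+:4][CH2-:8])cc1.FC(F)C[C:2]#[CH:9]>>Fc1ccc([C:3]2=[N:4][CH2:8][C:2](CC(F)F)=[CH:9]2)cc1`

`Fc1ccc([C:3]#[N+:4][CH2-:8])cc1.CCOC[C:2]#[CH:9]>>CCOC[C:2]1=[CH:9][C:3](c2ccc(F)cc2)=[N:4][CH2:8]1`

The two reactions drawn here belong to one class: read from left to right, each is a 1,3-dipolar cycloaddition of a nitrile ylide to an alkyne.

Both the difluoromethyl member and the ethoxy member start from the same nitrile ylide, and the reacting core stays the same in both. The ylide carries a para-fluorophenyl ring on C3, C3 is triply bonded to N4, and N4 is joined to the methylene end C8. As drawn, N4 has the positive charge and C8 the negative one. The partner in each member is a terminal alkyne, with C9 bearing the hydrogen and C2 bearing a side chain.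

Two bonds form in each reaction: C3-C9 and C8-C2. No bond breaks. C9-C2 drops to a double bond, and the carbon-nitrogen triple bond of the ylide ends up drawn as a double bond.

The one group that is changed stands on the side chain. In both members C2 carries a methylene carbon. In the difluoromethyl member this methylene bears the difluoromethyl group, and in the ethoxy member it bears the ethoxy group through its oxygen. The changed group therefore stands one carbon away from C2, which gains a bond, and on no reacting atom itself.

Each product is a five-membered ring of C3, N4, C8, C2 and C9, with one double bond between C3 and N4 and another between C2 and C9. C3 keeps the para-fluorophenyl ring, C9 its hydrogen, C8 its two hydrogens and C2 the side chain.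

For either member a barrier is the height above the separated molecules; the numbers compared are electronic energies in the gas phase; gaps of 1.0 kcal/mol or less are left uncalled; no structure is optimised anew for either level: the geometries are those of B3LYP-D3(BJ)/def2-SVP.

At B3LYP-D3(BJ)/def2-SVP the calculation gives 5.5 kcal/mol for the difluoromethyl member and 4.4 kcal/mol for the ethoxy member, a gap of 1.1 kcal/mol with the ethoxy member as the lower.

For the difluoromethyl member the barrier at ωB97M-V/def2-TZVP is 8.2 kcal/mol, for the ethoxy member it is 7.4 kcal/mol; the gap, 0.8 kcal/mol, is too close to call.

The difluoromethyl member's barrier moves by +2.7 kcal/mol from B3LYP-D3(BJ)/def2-SVP to ωB97M-V/def2-TZVP, the ethoxy member's by +3.0 kcal/mol: the gap (the ethoxy member's barrier less the difluoromethyl member's) goes from -1.1 kcal/mol to -0.8 kcal/mol and so moves by 0.3 kcal/mol.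

For the 136 pairs counted in this class, which 153 reactions make up, a barrier's move has a median size of 2.8 kcal/mol, a gap's move one of 0.5 kcal/mol, and eight of ten gaps move by no more than 0.7 kcal/mol; counted over the 99 pairs whose gap is called at B3LYP-D3(BJ)/def2-SVP: the same order at ωB97M-V/def2-TZVP in 71, the other order in none, too close to call in 28; this pair is one of those counted.

Should a further pair of this class come up, the gap at ωB97M-V/def2-TZVP is estimated as the gap at B3LYP-D3(BJ)/def2-SVP, plus or minus 0.7 kcal/mol in eight cases of ten; a barrier by itself moves by 2.8 kcal/mol in the median, at least twice as far as a gap (0.5 kcal/mol); how true either level is lies outside these numbers.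

Here the gap moves by 0.3 kcal/mol and so lies within the 0.7 kcal/mol that eight of ten keep; the pair's order, called at B3LYP-D3(BJ)/def2-SVP, comes too close to call at ωB97M-V/def2-TZVP.

How often such an estimate holds was counted on some computed cases of the class; for further cases it may hold less often.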